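Let us start with what the drawing shows. The reactant `CC(=O)/[CH:5]=[CH:8]/COC/[CH:6]=[CH:2]/[CH:3]=[CH2:9]` carries a methyl ketone on C5, and C5 is double-bonded to C8. On C8 sits a methylene, then an oxygen, then another methylene, and that one is attached to C6. From C6 the chain runs through C2 and C3 out to the terminal methylene C9, with double bonds drawn between C6 and C2 and between C3 and C9. The bond C9-C5 forms and the bond C6-C8 forms. C3-C2 rises to a double bond, while C9-C3, C2-C6 and C5-C8 each drop to a single bond. The product `CC(=O)[C@@H]1CC=C[C@@H]2COC[C@H]21` is a cyclohexene fused to a five-membered ring that holds the oxygen. We are looking at the trans shape of the transition state, with the ketone's carbonyl group s-cis to the C5-C8 double bond.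

What would one anticipate from the structures alone? The forecaster reasoned that the ketone, kept conjugated with its alkene, should ease the cycloaddition. It thought that the short tether would have to twist to reach the trans ring fusion, and that this would push the barrier up. The forecaster argued that tying both partners into one molecule should save some cost, but it expected the twisting to offset that saving. For the reaction energy, the forecaster reasoned that trading two pi bonds for two sigma bonds should release a lot of energy. It expected the fused product and the lost conjugation of enone and diene to take some of that back.

Now we need a convention for the energies: barriers are counted from the reactant at its lowest located minimum; unless something else is named they are given in electronic energy, in the gas phase, at ωB97M-V/def2-TZVP//B3LYP-D3(BJ)/def2-SVP. With that fixed, the saddle point has a barrier in electronic energy above the reactant at its lowest located minimum at ωB97M-V/def2-TZVP//B3LYP-D3(BJ)/def2-SVP in the gas phase that comes to 22.7 kcal/mol. On the height of the climb, the blind forecast of 24.0 kcal/mol for the barrier in electronic energy above the reactant at its lowest located minimum at ωB97M-V/def2-TZVP//B3LYP-D3(BJ)/def2-SVP in the gas phase came out 1.3 kcal/mol too high, which counts as a hit. Across the step we find a reaction energy of -33.4 kcal/mol in electronic energy between the separate, relaxed molecules of the two sides at ωB97M-V/def2-TZVP//B3LYP-D3(BJ)/def2-SVP in the gas phase. The blind forecast of -38.0 kcal/mol for the reaction energy in electronic energy between the separate, relaxed molecules of the two sides at ωB97M-V/def2-TZVP//B3LYP-D3(BJ)/def2-SVP in the gas phase came out 4.6 kcal/mol too low.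

The same saddle point can be quoted at other levels, and keeping the structures of the saddle point and of the minima on both sides as B3LYP-D3(BJ)/def2-SVP gave them, the barrier in electronic energy above the reactant at its lowest located minimum in the gas phase is 18.7 kcal/mol at B3LYP-D3(BJ)/def2-SVP, 15.9 kcal/mol at PBE0-D3(BJ)/def2-SVP, 17.2 kcal/mol at PBE0-D3(BJ)/def2-TZVP, 23.7 kcal/mol at ωB97X-D/def2-TZVP and 22.7 kcal/mol at ωB97M-V/def2-TZVP. Against the geometry's own level we write the shifts one by one. In electronic energy in the gas phase, the change from B3LYP-D3(BJ)/def2-SVP to PBE0-D3(BJ)/def2-SVP//B3LYP-D3(BJ)/def2-SVP lowers the barrier, counted from the reactant at its lowest located minimum, by 2.8 kcal/mol. In electronic energy in the gas phase, the change from B3LYP-D3(BJ)/def2-SVP to PBE0-D3(BJ)/def2-TZVP//B3LYP-D3(BJ)/def2-SVP lowers the barrier, counted from the reactant at its lowest located minimum, by 1.5 kcal/mol. In electronic energy in the gas phase, the change from B3LYP-D3(BJ)/def2-SVP to ωB97X-D/def2-TZVP//B3LYP-D3(BJ)/def2-SVP raises the barrier, counted from the reactant at its lowest located minimum, by 5.0 kcal/mol.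

The surroundings come at the end of our board. Going from the gas phase to a conductor-like polarizable continuum model of toluene at B3LYP-D3(BJ)/def2-SVP, in electronic energy, moves the barrier, counted from the reactant at its lowest located minimum, by 0.4 kcal/mol, which counts as about the same. Going from the gas phase to the SMD (solvation model based on density) continuum model of toluene at B3LYP-D3(BJ)/def2-SVP, in electronic energy, moves the barrier, counted from the reactant at its lowest located minimum, by 0.4 kcal/mol, which counts as about the same. For the other solvent, going from the gas phase to a conductor-like polarizable continuum model of acetonitrile at B3LYP-D3(BJ)/def2-SVP, in electronic energy, moves the barrier, counted from the reactant at its lowest located minimum, by 0.9 kcal/mol, which counts as about the same. Going from the gas phase to the SMD (solvation model based on density) continuum model of acetonitrile at B3LYP-D3(BJ)/def2-SVP, in electronic energy, moves the barrier, counted from the reactant at its lowest located minimum, by 0.3 kcal/mol, which counts as about the same.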